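How far along its path does the saddle point of this step lie, and does this step go with its class?

Let us start with the groups that the drawing puts at the reacting atoms, and here is the whole reaction with its labels: `Fc1cc(F)cc([C:9]2=[CH:8][C@@H:2]3[CH:7]=[CH:1][C@H:3]2[CH2:10][CH2:4]3)c1>>Fc1cc(F)cc(-[c:9]2[cH:8][cH:2][cH:7][cH:1][cH:3]2)c1.[CH2:10]=[CH2:4]`.

As drawn, from left to right, this step is a retro-Diels-Alder loss of an alkene from a bicyclooctadiene to an arene.

Now take the reactant atom by atom. Its skeleton has two ring-junction carbons, C2 and C3, each bearing one hydrogen. Three bridges of two carbons each join them: C8 and C9 with a double bond between them, C7 and C1 with another double bond, and the two methylene carbons C4 and C10. C4 hangs on C2, and C10 hangs on C3. Those methylene carbons carry hydrogens and nothing else. The one substituent of the whole skeleton is an aryl group on C9, a phenyl ring with two fluorine atoms, both meta to the bond that ties it to C9. C9 is bonded directly to C3, which puts the aryl group next to a reacting atom at that end of the molecule. At the other end, C2 has C8 beside it, and C8 bears only a hydrogen, as do C7 and C1. So the two ends of the skeleton differ as drawn: C3 has the substituted carbon as a neighbour, C2 has none.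

Now the bonds. Two bonds break, C2-C4 and C3-C10, and no new bond forms between atoms that were apart. The bridge of C4 and C10 leaves as one molecule, and C10-C4 rises to a double bond, which makes ethene, `C=C`. What stays behind is the ring C9, C8, C2, C7, C1, C3, six carbons joined as they were in the reactant. Its single bonds C2-C8, C2-C7, C9-C3 and C3-C1 and its double bonds C8-C9 and C1-C7 all end as bonds of the arene ring. Each of the six ring carbons keeps its substituent: C9 keeps the aryl group, the other five their hydrogens. The product beside ethene is a biaryl, `Fc1cc(F)cc(-[c:9]2[cH:8][cH:2][cH:7][cH:1][cH:3]2)c1`, two benzene rings joined through C9, one of them still bearing both fluorine atoms.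

A bond's progress is the share made of its change in Wiberg bond order from end to end of the path; the energies, electronic, in the gas phase, at B3LYP-D3(BJ)/def2-SVP, count from the minimum at the reactant end of the path. The barrier comes to 29.3 kcal/mol, the reaction energy to -4.8 kcal/mol. The saddle point has C2-C4 at 2.12 Å (bond order 0.46) and C3-C10 at 2.08 Å (bond order 0.49). On the mean the two breaking bonds have come 50% of their way at the saddle point; the 43 steps of its class computed alike show a median of 50%, eight of ten between 49% and 50%: this step lies at the upper edge of that span, within a point of its end. Halved at the median of their reaction energies, -10.3 kcal/mol, these steps show a median of 49% at the saddle points of the more downhill half and of 50% in the other half: within a point of each other: in this class the two halves do not part; this step is of the less downhill half. Its class beside two others computed alike, in the order of their median reaction energies; each gives that median and the median of how far the bonds have come at the saddle points: a 1,3-dipolar cycloaddition of a nitrile sulfide to an alkyne, 205 steps: -75.4 kcal/mol, 18%; this step's class, 43 steps: -10.3 kcal/mol, 50%; a [2+2] cycloreversion of a beta-lactone to a ketene and a carbonyl compound, 143 steps: +25.4 kcal/mol, 62%. Eight of ten or more of the steps of this step's class keep within one point of its median; allow for as much on a next step of the class.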